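Notes to self on a fragmentation step, forecast against calculation. What the forecaster could see: the drawn structures, the list of changing bonds, the level and the medium. What it could not see: any number at all.

The reaction is `C[CH2:3][N:1](N)[C:7](=O)[O:8]N>>C[CH2:3][O:8]N.N[N:1]=[C:7]=O`. Reading the drawing: in the reactant `C[CH2:3][N:1](N)[C:7](=O)[O:8]N` the ethyl methylene C3 sits on N1, N1 is bonded to the carbonyl carbon C7, and C7 carries O8. In the products C3 is bonded to O8 in `C[CH2:3][O:8]N`, and N1 and C7 stay joined in `N[N:1]=[C:7]=O`. C3-O8 forms. C3-N1 breaks. C7-O8 breaks. N1-C7 rises to a double bond. The reacting atoms C3, N1, C7 and O8 form a ring of four atoms at the transition state.

Now the forecast. The forecaster reasoned that a four-centre shift of a saturated alkyl group should be costly, since the migrating carbon would have to be partly bonded to both termini in a geometry that could not align the orbitals well. It expected two things to temper the cost. The forecaster thought the developing cumulated double bonds would stabilise the leaving fragment as the carbamate bond stretched. It also reasoned that the amino groups would donate electron density and that the oxygen should therefore be a reasonable nucleophile toward the migrating carbon. On the geometry, the forecaster pictured a tight four-centre arrangement that would keep both partial bonds to the migrating carbon at similar lengths. The forecaster concluded that the transition state should be called central.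

Next, the saddle point as the calculation has it. The geometry shows 2.07 Å for C3-O8 and 2.43 Å for C3-N1 and 1.45 Å for C7-O8 at the transition state. A note on definitions for what comes next: the bond orders are of Wiberg's kind, in the IAO basis and the charges are IAO charges, at B3LYP-D3(BJ)/def2-SVP on the data set's geometries. The calculation gives a bond order of 0.31 for C3-O8 at the transition state, a bond order of 0.28 for C3-N1 and a bond order of 0.81 for C7-O8. For the bond that stays, it gives a bond order of 1.41 for N1-C7. On how far each changing bond has come: C3-O8 stands at 32% of its change in bond order, and C3-N1 stands at 71% of its change in bond order. For the carbamate bond, C7-O8 stands at 16% of its change in bond order. On the two bonds to the methylene carbon: at the transition state, C3-N1 is further along than C3-O8. Across the set, on average the three forming and breaking bonds stand at 40% of their change in bond order at the transition state. The charges at the ring atoms come out as -0.03 e on C3, -0.34 e on N1 and -0.25 e on O8.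

Then the energies, with the convention up front: barriers are counted from the reactant as the data set optimised it on its own; unless something else is named they are given in electronic energy, in the gas phase, at B3LYP-D3/TZVP. The energies are the RGD1 data set's own, at B3LYP-D3/TZVP; the set assigned the saddle point to this reaction with a trained classifier and reports no path followed from it at a DFT level; bond orders and charges are ours, at B3LYP-D3(BJ)/def2-SVP on the data set's geometries. The calculation gives a 78.8 kcal/mol barrier in electronic energy at B3LYP-D3/TZVP in the gas phase (above the reactant as the data set optimised it on its own). For the two sides it gives a reaction energy of 33.5 kcal/mol in electronic energy at B3LYP-D3/TZVP in the gas phase (between the molecules of the two sides, each as the data set optimised it on its own). For the back reaction it gives a 45.3 kcal/mol reverse barrier in electronic energy at B3LYP-D3/TZVP in the gas phase (above the separate products, each as the data set optimised it on its own).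

Verdicts, item by item. On the barrier: the blind forecast of 55.0 kcal/mol for the barrier in electronic energy at B3LYP-D3/TZVP in the gas phase (above the reactant as the data set optimised it on its own) was 23.8 kcal/mol too low. On the forming bond: the blind forecast of 2.00 Å for C3-O8 at the transition state was 0.07 Å too short, which counts as a hit. On the breaking bond to nitrogen: the forecast of 2.05 Å for C3-N1 was 0.38 Å too short. On the look of the transition state: the blind forecast that the transition state would be central does not hold: the transition state is early.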